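`C/[N:6]=[CH:2]/[C:9]([N+](=O)[O-])=[CH:4]\[O:3][C:7](C)=O>>C[N:6](/[CH:2]=[C:9](/[N+](=O)[O-])[CH:4]=[O:3])[C:7](C)=O`

`COC[C:9](/[CH:2]=[N:6]/C)=[CH:4]/[O:3][C:7](C)=O>>COC/[C:9](=[CH:2]/[N:6](C)[C:7](C)=O)[CH:4]=[O:3]`

The pair shown is made of two reactions of a single class: each time, from left to right as drawn, a 1,5-shift of an acyl group from oxygen to nitrogen.

Shared by the nitro member and the methoxymethyl member: the same chain of five atoms, N6, C2, C9, C4, O3, plus the acetyl carbon C7, which is what changes partner. Left-hand side, for both: N6 carries a methyl group and is double-bonded to C2, C2 is singly bonded to C9, C9 is double-bonded to C4, and C4 is singly bonded to O3, which carries the acetyl group through C7. Right-hand side, for both: N6-C7 is the new bond, and O3-C7 is gone. N6-C2 drops to a single bond, C2-C9 rises to a double bond, C9-C4 drops to a single bond, and C4-O3 rises to a double bond. So the right-hand side has an amide at N6, with methyl and acetyl on that nitrogen, and an aldehyde group at C4. The one thing I swap between the two reactions is the group on C9: a nitro group in the nitro member, a methoxymethyl group in the methoxymethyl member. On both sides it sits on C9, an atom whose own bonds change, through C2-C9 and C9-C4. C9 is two bonds away from N6 and two bonds away from O3.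

Both reaction energies are defined alike: the difference between the reactant and the product, each at its lowest located minimum, with the left-hand side subtracted; structures are not part of the comparison: reactants and products are the gas-phase ones in both media; the four reaction energies are electronic energies, computed at B3LYP-D3(BJ)/def2-SVP; reaction energies are ranked with their signs, the more negative being the lower, and not ranked at 1.0 kcal/mol or less apart. Taken in the gas phase, the reaction energy is -14.1 kcal/mol in the nitro member's case and -9.2 kcal/mol in the methoxymethyl member's; the nitro member's reaction energy is the lower of the two, by 4.9 kcal/mol. The nitro member's reaction energy in a conductor-like polarizable continuum model of acetonitrile amounts to -16.8 kcal/mol, the methoxymethyl member's to -11.3 kcal/mol: a difference of 5.5 kcal/mol, and the nitro member lies lower. Run the methoxymethyl member's reaction forwards and the nitro member's backwards, on paper: the energy of that exchange is the methoxymethyl member's reaction energy less the nitro member's. The step from the gas phase to the conductor-like model of acetonitrile changes the reaction energy of the nitro member by -2.7 kcal/mol and that of the methoxymethyl member by -2.1 kcal/mol; the difference between the two changes by 0.6 kcal/mol, from +4.9 kcal/mol to +5.5 kcal/mol. In this class, where 169 pairs of 148 reactions are counted, this change of medium shifts a reaction energy by 2.0 kcal/mol and the difference within a pair by 1.1 kcal/mol, median sizes; in eight pairs out of ten the difference changes by at most 2.2 kcal/mol; a lower member is named in the gas phase in 108 pairs; in the conductor-like model of acetonitrile that member stays lower in 82, gives way in 2, and the call is too close in 24; the pairs counted for the class include this pair. In the case of one more pair from this class, the difference in the gas phase is kept as the estimate in the conductor-like model of acetonitrile, with 2.2 kcal/mol either way covering eight cases out of ten; the ranking is kept in 82 of 108 ranked pairs; for a single reaction energy the median shift is 2.0 kcal/mol: above a difference's 1.1 kcal/mol, yet under twice that; the counts compare one setting with the other and give no verdict on the continuum model. This pair's own difference changes by 0.6 kcal/mol between the two settings, within the rule's 2.2 kcal/mol; in the gas phase as in the conductor-like model of acetonitrile, the lower reaction energy belongs to the nitro member.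

How often such an estimate holds was counted on some computed cases of the class; for further cases it may hold less often.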